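`C[C:1]#[N+:6][C-:9](C)[C:8](C)=[O:3]`

Start with what is drawn. A methyl group sits on C1. C1 is triply bonded to N6, and N6 carries the formal positive charge. N6 is joined to C9, which carries the formal negative charge and a methyl group of its own. C9 is joined to C8, and C8 holds a third methyl group and the carbonyl oxygen O3. So the open ends of this chain are C1 and O3.

Now I write the step down: `C[C:1]#[N+:6][C-:9](C)[C:8](C)=[O:3]>>C[c:1]1[n:6][c:9](C)[c:8](C)[o:3]1`.

The step drawn here, read from left to right, is a ring closure of a C-acyl nitrile ylide to an oxazole.

I read the bonds off the two drawings. C1-O3 forms. C8-O3 drops to a single bond. C9-C8 gains double-bond character. C1-N6 drops from a triple bond to a double bond. The product is a five-membered ring, with the three methyl groups still in place.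

That settles the drawing. The energies are still open, and I put them as questions. How high is the climb to the saddle point? Does one saddle point carry one number, or several? Where does the step end?

I fix my terms now: unless something else is named, an energy here is an electronic energy at ωB97M-V/def2-TZVP on geometries from B3LYP-D3(BJ)/def2-SVP in the gas phase, and a barrier is counted from the reactant at its lowest located minimum.

On that footing, the calculation finds a 1.4 kcal/mol barrier in electronic energy above the reactant at its lowest located minimum at ωB97M-V/def2-TZVP//B3LYP-D3(BJ)/def2-SVP in the gas phase.

That is one number for this saddle point. Next I hold the structures still and change only the way the energy is worked out.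

With the saddle point and the minima on both sides kept as optimised at B3LYP-D3(BJ)/def2-SVP, the barrier in electronic energy above the reactant at its lowest located minimum in the gas phase comes to 2.1 kcal/mol at B3LYP-D3(BJ)/def2-SVP, 1.6 kcal/mol at B3LYP-D3(BJ)/6-31G(d), 2.6 kcal/mol at M06-2X/6-31G(d), 3.2 kcal/mol at M06-2X/def2-TZVP and 1.4 kcal/mol at ωB97M-V/def2-TZVP.

Now I take the shifts one at a time, each against the level that made the geometry.

Set against B3LYP-D3(BJ)/def2-SVP, B3LYP-D3(BJ)/6-31G(d)//B3LYP-D3(BJ)/def2-SVP moves the barrier, counted from the reactant at its lowest located minimum, by 0.5 kcal/mol, which counts as about the same, both in electronic energy in the gas phase.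

Next comes the second comparison: set against B3LYP-D3(BJ)/def2-SVP, M06-2X/6-31G(d)//B3LYP-D3(BJ)/def2-SVP moves the barrier, counted from the reactant at its lowest located minimum, by 0.6 kcal/mol, which counts as about the same, both in electronic energy in the gas phase.

The third comparison is this one: set against B3LYP-D3(BJ)/def2-SVP, M06-2X/def2-TZVP//B3LYP-D3(BJ)/def2-SVP raises the barrier, counted from the reactant at its lowest located minimum, by 1.1 kcal/mol, both in electronic energy in the gas phase.

That leaves my last question, the end of the path at the oxazole.

The step has a reaction energy of -44.0 kcal/mol in electronic energy between the minima at the two ends of the path at B3LYP-D3(BJ)/def2-SVP in the gas phase.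

The path shows a reaction energy of -52.3 kcal/mol in electronic energy between the minima at the two ends of the path at ωB97M-V/def2-TZVP//B3LYP-D3(BJ)/def2-SVP in the gas phase.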